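What could the forecaster see, and what not? It had the structures, the list of bonds that change, the method and the medium. It had no energy, no length, no bond order. I start from the same place.

The reactant is `C=CC(C)C(C)=O`. With labels it reads `C=[CH:1][CH:5](C)[C:8](C)=O`. C1 is an alkene carbon and carries H1. C5 is the next carbon along, with a methyl group on it. C8 is the carbonyl carbon, joined to C5. The products are `C=[C:1]=[CH:5]C` and `C[CH:8]=O`. I go through the bonds one by one. C1-H1 breaks. C5-C8 breaks. C8-H1 forms. C5-C1 rises to a double bond. The atoms H1, C1, C5 and C8 close a ring of four atoms at the transition state. That much anyone can read off the drawing.

Now the forecaster's reasoning. The forecaster reasoned that a ring of four would give the moving hydrogen poor orbital overlap. It reasoned that the hydrogen would have to cross the gap while the bond between C5 and C8 stretches. The forecaster judged that a hydrogen on an alkene carbon would be strongly bound and hard to pull off. It thought that a carbonyl carbon would take up such a hydrogen reluctantly. From this it expected a very high barrier. The forecaster also assumed that the products would lie above the reactant in energy. An uphill process through so tight a ring should then have a transition state that looks like the products. It expected the hydrogen to sit roughly midway, and it expected the hydrogen to be somewhat closer to C8 than to C1.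

I turn to the calculation. I start with geometry, and with the bond that gives up the hydrogen. The optimised structures have C1-H1 measuring 1.10 Å at the reactant end of the path and C1-H1 measuring 1.55 Å at the transition state. On that distance, the forecast of 1.45 Å for C1-H1 was 0.10 Å too short, which counts as a hit.

Next the bond that receives the hydrogen. The saddle point shows C8-H1 measuring 1.28 Å, and the aldehyde ends with C8-H1 measuring 1.12 Å at the product end of the path. The blind forecast of 1.38 Å for C8-H1 at the transition state was 0.10 Å too long, which counts as a hit.

Then the carbon-carbon bond that has to go. Here I find C5-C8 measuring 1.54 Å at the reactant end of the path and C5-C8 measuring 1.92 Å at the transition state.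

What moves at the saddle point? The structure has a single imaginary frequency of 1259i cm-1. Within that mode, of the stretching of the three forming and breaking bonds in the imaginary mode, C1-H1 makes up 66%.

How far have the bonds come? I need a convention for this: by bond order is meant the Wiberg bond order in the IAO basis, by charge the IAO charge, at B3LYP-D3(BJ)/def2-SVP. I take the three bonds in turn. C1-H1 has covered 72% of the way to its product bond order at the transition state. C8-H1 has covered 62% of the way to its product bond order. C5-C8 has covered 46% of the way to its product bond order. Over the set, the three forming and breaking bonds have made 60% of their change in bond order on average. The bond between the two carbons of the future allene has a bond order of 1.25 for C5-C1. As to where the saddle point stands on the path, the blind forecast that the transition state would be late holds: this is a late transition state.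

Only the energy is left. I fix the convention once: what follows is electronic energy at M06-2X/def2-TZVP on geometries from B3LYP-D3(BJ)/def2-SVP in the gas phase wherever nothing else is named, with each barrier counted from the minimum at the reactant end of the path. The two ends of the path are separated by a reaction energy in electronic energy between the minima at the two ends of the path at M06-2X/def2-TZVP//B3LYP-D3(BJ)/def2-SVP in the gas phase that comes to 33.1 kcal/mol. The climb to the four-atom ring comes out as a barrier of 92.8 kcal/mol in electronic energy above the minimum at the reactant end of the path at M06-2X/def2-TZVP//B3LYP-D3(BJ)/def2-SVP in the gas phase. Against this number, the blind forecast of 72.0 kcal/mol for the barrier in electronic energy above the minimum at the reactant end of the path at M06-2X/def2-TZVP//B3LYP-D3(BJ)/def2-SVP in the gas phase was 20.8 kcal/mol too low.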